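The groups at the reacting atoms can be read straight off the drawing: `CC(=O)c1ccc([N+:5](=[CH2:1])[CH-:4]/[CH:7]=[CH:3]\[CH3:2])cc1>>CC(=O)c1ccc([N:5]([CH3:1])/[CH:4]=[CH:7]\[CH:3]=[CH2:2])cc1`. C1 is a methylene carbon with two hydrogens, double-bonded to the positively charged nitrogen N5. C2 is a methyl group on C3, and it holds the hydrogen H2. C3 is double-bonded to C7, and C7 is joined to C4, the carbon with the formal negative charge. C4 carries one hydrogen and is bonded to N5. The third group on N5 is a benzene ring with an acetyl group at the position opposite the nitrogen.

As drawn, from left to right, this step is a [1,6] shift of hydrogen from a methyl group, cis to the dipole on the far carbon of the vinyl group, to the methylene end of a vinyl azomethine ylide, giving an N-methyl-1-aminodiene.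

Counting along the chain from C2 through C3, C7, C4 and N5 to C1 gives the six atoms of the shift. H2 is the one atom that changes partners: H2-C2 breaks and H2-C1 forms. The rest of the change runs through the chain in the drawing. N5-C1 drops to a single bond, and C3-C7 drops to a single bond. C7-C4 rises to a double bond, and C2-C3 rises to a double bond. The formal charges on N5 and C4 are gone in the product, which is a neutral amine. C1 is now a methyl group on N5, and C2 is the methylene end of a diene whose other end, C4, is bonded to N5.

Barriers from the reactant at its lowest located minimum, in electronic energy, in the gas phase, on geometries optimised at B3LYP-D3(BJ)/def2-SVP.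

9.7 kcal/mol at B3LYP/def2-SVP, 7.5 kcal/mol at B3LYP-D3(BJ)/def2-SVP: this step's barrier moves by -2.2 kcal/mol between the two.

The moves of 127 steps computed alike in its class have the median -1.5 kcal/mol; eight of ten are found in the span from -2.2 kcal/mol to -0.2 kcal/mol: this step lies at the lower edge of that span.

On a next step computed alike the B3LYP/def2-SVP barrier and the class's median together estimate the barrier that B3LYP-D3(BJ)/def2-SVP would give, allowance 1.3 kcal/mol: it held in eight of ten or more of these steps.

For this step the sum of 9.7 kcal/mol and the median is 8.2 kcal/mol; the barrier at B3LYP-D3(BJ)/def2-SVP is 7.5 kcal/mol, 0.7 kcal/mol away, within the allowance; without the median the distance is 2.2 kcal/mol.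

This step belongs to the 127 steps counted.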